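`[CH2:5]=[NH+:6][CH2-:7].CS[C:2]#[CH:3]>>CS[C:2]1=[CH:3][CH2:5][NH:6][CH2:7]1`

`[CH2:5]=[NH+:6][CH2-:7].COc1ccc([C:2]#[CH:3])cc1>>COc1ccc([C:2]2=[CH:3][CH2:5][NH:6][CH2:7]2)cc1`

One class holds both reactions shown: taken from left to right as drawn, either one is a 1,3-dipolar cycloaddition of an azomethine ylide to an alkyne.

One group separates the two structures: the methylthio group of the methylthio member stands in the place of the 4-methoxyphenyl group of the 4-methoxyphenyl member. The left-hand side of each reaction holds two separate molecules. One is the azomethine ylide, in which N6 bears a positive formal charge and joins C5 by a double bond and C7 by a single bond, while C7 bears a negative formal charge. The other is a terminal alkyne, with its triple bond between C2 and C3. The right-hand side holds one neutral molecule with a ring of five atoms: C2, C3, C5, N6 and C7. The bonds that the right-hand side has and the left-hand side lacks are the same in both reactions: C5-C3 and C7-C2. Gone are the double bond C5-N6, which drops to a single bond, the triple bond C3-C2, which becomes a double bond, and the formal charges on N6 and C7. On both sides the changed group is attached to C2, an atom whose bonds change. In the methylthio member, sulfur is the atom bonded to C2. In the 4-methoxyphenyl member, a benzene ring carbon is bonded to C2, and the methoxy group stands para to that carbon, removed from C2 by the ring.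

Both reaction energies are defined alike: the difference between the separate, relaxed molecules of the two sides, with the left-hand side subtracted; what is compared throughout is the electronic reaction energy at B3LYP-D3(BJ)/def2-SVP; the structures of reactants and products were optimised once, in the gas phase, and both media use them; lower means more negative or less positive, and a lower member is named only where the two differ by more than 1.0 kcal/mol.

For the reaction energy in the gas phase the calculation returns -85.9 kcal/mol for the methylthio member and -82.8 kcal/mol for the 4-methoxyphenyl member: a difference of 3.1 kcal/mol, and the methylthio member lies lower.

The methylthio member has a reaction energy of -82.8 kcal/mol in a conductor-like polarizable continuum model of acetonitrile, the 4-methoxyphenyl member one of -79.8 kcal/mol: the methylthio member is lower in reaction energy by 3.0 kcal/mol.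

Run the 4-methoxyphenyl member's reaction forwards and the methylthio member's backwards, on paper: the energy of that exchange is the 4-methoxyphenyl member's reaction energy less the methylthio member's.

The methylthio member's reaction energy shifts by +3.1 kcal/mol between the gas phase and the conductor-like model of acetonitrile; the 4-methoxyphenyl member's shifts by +3.0 kcal/mol; the difference reads +3.1 kcal/mol in the gas phase and +3.0 kcal/mol in the conductor-like model of acetonitrile and so changes by 0.1 kcal/mol.

In this class, where 545 pairs of 374 reactions are counted, the median shift of a reaction energy is 4.2 kcal/mol in size, the median change of a difference 0.8 kcal/mol; eight in ten differences change by 1.5 kcal/mol or less; for the 468 pairs that can be ranked in the gas phase, the ranking in the conductor-like model of acetonitrile is the same in 444, reversed in none and too close to call in 24; that count includes this pair.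

In the case of one more pair from this class, the difference in the conductor-like model of acetonitrile can be put equal to the one in the gas phase, a rule that is off by 1.5 kcal/mol or less eight times out of ten; in 444 of the 468 ranked pairs the lower member stays the same; single reaction energies are shifted at least twice as much, 4.2 kcal/mol against 0.8 kcal/mol in the median; the counts compare one setting with the other and give no verdict on the continuum model.

In this pair the difference changes by 0.1 kcal/mol, within the rule's 1.5 kcal/mol; and the methylthio member keeps the lower reaction energy from the gas phase to the conductor-like model of acetonitrile.

How often such an estimate holds was counted on some computed cases of the class; for further cases it may hold less often.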